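How high is the barrier for this step? We write the step out in full on the board: `[CuH:1]<-1(<-[C]2N(c3c(cc(cc3C)C)C)C=CN2c2c(cc(cc2C)C)C)<-[CH2:4]=[CH:3]1[C@](CCC=C(C)C)(/C=C/c1ccc2oc(=S)[nH]c2c1)C>>[Cu:1](<-[C]1N(c2c(cc(cc2C)C)C)C=CN1c1c(C)cc(cc1C)C)[CH2:4][CH2:3][C@](C)(CCC=C(C)C)/C=C/c1cc2c(cc1)oc([nH]2)=S`. Arrows mark ligand atoms that lend electrons to the metal, and neighbouring carbons with arrows are held side-on as one unit. The drawing shows an insertion of an alkene into a copper-hydrogen bond that leaves copper on the end carbon. As the drawing has it, C3-H1 forms, and Cu1-H1 and Cu1-C3 break.

We start at the metal on the left of the board. Cu1 holds H1 directly and grips the alkene C3-C4 side-on. At the start Cu1 carries a dimesityl imidazolylidene carbene. Moving out along the alkene, we find that C4 is a terminal methylene carbon, while C3 carries its own hydrogen and a fully substituted carbon. That carbon bears a methyl group, a chain ending in a dimethyl-substituted alkene, and an alkenyl arm ending in a fused ring system with a thiocarbonyl group and a ring nitrogen bearing hydrogen. On the right of the board all of these groups come through unchanged, and the carbene stays on Cu1. Both geometries and energies rest on the neural network potential OrbMol v2; the potential was trained to reproduce ωB97M-V/def2-TZVPD, and geometries and energies carry a correction from a small network, which learned at that level from related steps but from none that leave copper on the end carbon.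

The drawing leaves us some questions. Which carbon of the alkene keeps copper, and who decides that? The direction of addition was fixed by the drawing and not found by the calculation, and the direction with Cu1 on C3 is not part of this account. Does the hydride go to this alkene ahead of the other groups in the molecule? Whether the hydride would take another group of the molecule first was not examined. Which spin state do we carry through the step? All three points were computed with paired spins, as a singlet.

What happens to the shape on the way up? We take the metal side first. Cu1-H1 moves from 1.57 Å in the first minimum to 1.62 Å in the transition structure. Cu1-C3 is 2.04 Å both in the first minimum and at the transition state. Then we turn to the carbons. C3-C4 is 1.38 Å in the first minimum and 1.44 Å at the saddle. C3-H1 is 1.62 Å at the saddle. In the second minimum Cu1 is bonded to C4 and to the carbene carbon, and C3 carries the former H1. Bond lengths at the end are not given, as too few were checked.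

Now we return to our opening question. Barriers count from the starting minimum, in gas-phase electronic energy. The step demands a climb of 14.6 kcal/mol to the saddle point. The barrier belongs to a single initial conformer. The end lies 18.1 kcal/mol below the start. The electronic energies contain no zero-point energy, and a hydrogen moves in this step.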